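`N[N:3]([OH:8])[CH2:6][NH2:9]`

Both members share one skeleton. N3 bears the hydroxyl oxygen O8 and is joined to the methylene carbon C6, which in turn bears the amino nitrogen N9. In the amino member, `N[N:3]([OH:8])[CH2:6][NH2:9]`, N3 also bears an amino group; in the hydrogen member, `[OH:8][NH:3][CH2:6][NH2:9]`, a hydrogen stands in that place. The varied group sits directly on a reacting atom.

What has to happen? The hydroxyl and amino groups trade places: `N[N:3]([OH:8])[CH2:6][NH2:9]>>N[N:3]([NH2:9])[CH2:6][OH:8]`. N3-O8 breaks and C6-N9 breaks, while N3-N9 forms and C6-O8 forms. The reacting atoms form a ring of four atoms at the transition state.

What would the extra amino group do? The forecaster reasoned that lone pair repulsion around N3 would weaken the bond to oxygen already in the reactant. It thought that cleaving this bond would be the hardest part of the exchange. The forecaster argued that N3 would take on some positive character as oxygen leaves, and that the amino neighbour could donate into it. It expected a penalty from three adjacent nitrogens, but it judged that penalty to weigh less than the two gains. The forecaster therefore expected the amino member to have the lower barrier, by a small margin.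

For the energies, the level is ωB97M-V/def2-TZVP//B3LYP-D3(BJ)/def2-SVP in the gas phase and the energies are given in electronic energy, unless something else is named; a barrier is counted from the minimum at the reactant end of the path. As to which member, the blind forecast that the amino member would have the lower barrier holds: the barrier in electronic energy above the minimum at the reactant end of the path at ωB97M-V/def2-TZVP//B3LYP-D3(BJ)/def2-SVP in the gas phase for the hydrogen member, 84.7 kcal/mol, is higher than that for the amino member, 78.5 kcal/mol. On the size of the difference, the blind forecast of 3.0 kcal/mol for the gap by which the amino member would lie below the other, both barriers taken in electronic energy above the minimum at the reactant end of the path at ωB97M-V/def2-TZVP//B3LYP-D3(BJ)/def2-SVP in the gas phase, came out 3.2 kcal/mol too small. Said directly, the barrier in electronic energy above the minimum at the reactant end of the path at ωB97M-V/def2-TZVP//B3LYP-D3(BJ)/def2-SVP in the gas phase of the amino member lies 6.2 kcal/mol below that of the hydrogen member.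

The group stands on N3. The bonds to ask about next are those of N3. For what follows, the bond orders are of Wiberg's kind, in the IAO basis and the charges are IAO charges, at B3LYP-D3(BJ)/def2-SVP. In the optimised structures, N3-O8 at the transition state of the hydrogen member, 2.06 Å, is shorter than that bond at the transition state of the amino member, 2.20 Å. For the new bond to nitrogen, N3-N9 at the transition state of the hydrogen member, 1.88 Å, is shorter than that bond at the transition state of the amino member, 2.13 Å. Within the amino member, at the transition state of the amino member, N3-O8 is further along than N3-N9, and N3-O8 is further along than C6-O8 at the transition state of the amino member. In the other, at the transition state of the hydrogen member, N3-O8 is further along than C6-O8, while N3-N9 and C6-N9 are about equally far along at the transition state of the hydrogen member.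

What charge sits on N3 itself? The computed answer is that the charge on N3 at the transition state of the hydrogen member, -0.25 e, is more negative than that at the transition state of the amino member, -0.03 e. For the departing oxygen, the charge on O8 at the transition state of the amino member, -0.76 e, is more negative than that at the transition state of the hydrogen member, -0.71 e.

Then the carbon side. At C6, C6-O8 at the transition state of the hydrogen member, 1.96 Å, is longer than that bond at the transition state of the amino member, 1.89 Å.

Where does each step end, and where along the path does the saddle point lie? The calculation finds that the reaction energy in electronic energy between the minima at the two ends of the path at ωB97M-V/def2-TZVP//B3LYP-D3(BJ)/def2-SVP in the gas phase for the hydrogen member, -10.7 kcal/mol, is lower than that for the amino member, -6.4 kcal/mol. Also, the transition state is central in both members.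

And the remaining bond at carbon, to the migrating nitrogen?

In this pair the lower barrier in electronic energy above the minimum at the reactant end of the path at ωB97M-V/def2-TZVP//B3LYP-D3(BJ)/def2-SVP in the gas phase goes with the longer C6-N9 distance at the transition state.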